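The forecaster thought at once of a transfer of two hydrogens around a closed loop of reacting atoms. Let us put the loop on the board ourselves before we retell that reasoning. Partner A is `O[CH2:9][OH:4]`, which bears O4, H9, H4 and C9, and partner B is `C[C:1](C)=[CH:5]N`, which bears C1 and C5. Reading the drawn structures, C9-H9 breaks and O4-H4 breaks on one molecule. On the other molecule H9-C5 forms and H4-C1 forms. The carbon-oxygen bond C9-O4 rises to a double bond, and C1-C5 drops to a single bond. The reacting atoms C9, H9, C5, C1, H4 and O4 make a ring of six atoms at the saddle point.

Now the reasoning from the structures alone. The forecaster pictured H9 travelling as a hydride and H4 travelling as a proton. It reasoned that the amino group on C5 should push electron density toward C1, and that C1 would therefore be the natural place for the proton to land. The forecaster argued that C5 would then take on positive character next to nitrogen, so that it should accept the hydride readily. In the forecaster's view the two methyl groups on C1 would help the protonation further, which is probably mistaken, as alkyl groups on the carbon that takes the proton usually slow protonation there. The forecaster concluded that these features should ease the climb, but it thought that moving two hydrogens at once through a cyclic array would still carry an intrinsic cost. On the geometry, the forecaster judged that a release of energy overall should pull the saddle point toward the reactants. It also expected the hydride motion to be the harder one and therefore the more stretched of the two breaking bonds. The proton transfer to carbon was thought to be the less advanced motion. Weighing these pulls, the forecaster concluded that the saddle point would be central.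

We turn to the optimised structures and begin with the bonds that break. In partner A the starting minimum has C9-H9 at 1.11 Å at the reactant end of the path and O4-H4 at 0.98 Å. At the saddle point we find C9-H9 at 1.20 Å at the transition state. The forecast of 1.35 Å for C9-H9 is 0.15 Å longer than the calculated value and counts as a hit. The hydroxyl bond comes next, and the optimised saddle point has O4-H4 at 1.40 Å. For this proton, the forecast of 1.20 Å for O4-H4 is 0.20 Å shorter than the calculated value. The guess that C9-H9 would be the more stretched of the two breaking bonds does not hold. On the side of the bonds that form, H9-C5 at the transition state, 1.64 Å, is longer than H4-C1, 1.23 Å.

Lengths are one way of asking how far each bond has come, and bond orders are another. A word on definitions: charges are IAO charges and bond orders are Wiberg bond orders in the IAO basis, at B3LYP-D3(BJ)/def2-SVP. For the two bonds of partner A, C9-H9 has made 26% of its change in bond order at the transition state, whereas O4-H4 has made 63% of its change in bond order. For the two bonds to partner B, H9-C5 has made 25% of its change in bond order, and H4-C1 has made 62% of its change in bond order. The guess that the proton transfer would be the less advanced motion does not hold. Across the whole loop, the four forming and breaking bonds have made 44% of their change in bond order on average. Regarding where on the path this saddle point lies, the blind forecast that the transition state would be central holds: the transition state is central. We also note that along the path the bonds change in one stage, and the vibrational analysis shows a single imaginary frequency of 905i cm-1.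

What remains on the board is the energy. The convention comes before any value: unless something else is named, an energy here is an electronic energy at ωB97M-V/def2-TZVP on geometries from B3LYP-D3(BJ)/def2-SVP in the gas phase, and a barrier is counted from the complex of the two partners. Between its two ends the path has a -19.6 kcal/mol reaction energy in electronic energy between the minima at the two ends of the path at ωB97M-V/def2-TZVP//B3LYP-D3(BJ)/def2-SVP in the gas phase. The climb to the six-atom ring comes out as a 40.5 kcal/mol barrier in electronic energy above the complex of the two partners at ωB97M-V/def2-TZVP//B3LYP-D3(BJ)/def2-SVP in the gas phase. Against that height, the blind forecast of 30.0 kcal/mol for the barrier in electronic energy above the complex of the two partners at ωB97M-V/def2-TZVP//B3LYP-D3(BJ)/def2-SVP in the gas phase lies 10.5 kcal/mol under the calculated value.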